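I look at what sits around the reacting atoms in `O=[c:7]1[o:9][n:8][c:6](-[c:5]2ccc(-c3cccc(F)c3)o2)[o:1]1>>O=[C:7]=[O:9].Fc1cccc(-c2cc[c:5]([N:8]=[C:6]=[O:1])o2)c1`. C6 bears the furan ring through C5. That furan bears a fluorophenyl ring in turn. C6 also sits in a five-membered ring with O1, C7, O9 and N8. C7 carries one more oxygen outside the ring.

The step drawn here, read from left to right, is a loss of carbon dioxide from a dioxazolone to an isocyanate (the Lossen type).

I list what must change. C5-N8 forms. C5-C6 breaks. N8-O9 breaks. C7-O1 breaks. That makes one new bond and three lost ones. C7 leaves with O9 and its outer oxygen as carbon dioxide. C6 stays with N8 and O1 as the isocyanate on the furan.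

How high should this climb be? The forecaster reasoned that the furan would be electron rich. It reasoned that C5 should move readily to N8 and that the barrier should sit below that of a plain alkyl or phenyl carrier. It thought the weak nitrogen-oxygen bond would help to keep the climb down. It also expected the two stable products to help.

And the energy of the whole step? The forecaster argued that the strong carbon-oxygen double bonds of carbon dioxide would outweigh the lost ring and the lost carbon-carbon bond. It also expected the breaking of the fragile nitrogen-oxygen bond to add to the gain.

Now I need energies. Unless the sentence names something else, read every energy as electronic energy at ωB97M-V/def2-TZVP on geometries from B3LYP-D3(BJ)/def2-SVP in the gas phase and every barrier as measured from the reactant at its lowest located minimum. The climb comes out as a barrier of 43.6 kcal/mol at ωB97M-V/def2-TZVP//B3LYP-D3(BJ)/def2-SVP in the gas phase, in electronic energy, above the reactant at its lowest located minimum. The blind forecast of 31.0 kcal/mol for the barrier in electronic energy above the reactant at its lowest located minimum at ωB97M-V/def2-TZVP//B3LYP-D3(BJ)/def2-SVP in the gas phase came out 12.6 kcal/mol too low.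

Where does the count start? The minimum at the reactant end of the path is a starting point of its own. Counted from it, I have a barrier of 42.9 kcal/mol at ωB97M-V/def2-TZVP//B3LYP-D3(BJ)/def2-SVP in the gas phase, in electronic energy, above the minimum at the reactant end of the path.

Now I keep the structures and change the level. One set of structures, the saddle point and the minima on both sides as optimised at B3LYP-D3(BJ)/def2-SVP, gives a barrier in electronic energy above the reactant at its lowest located minimum in the gas phase of 39.8 kcal/mol at B3LYP-D3(BJ)/def2-SVP, 38.3 kcal/mol at B3LYP-D3(BJ)/6-31G(d), 45.6 kcal/mol at M06-2X/6-311+G(d,p), 41.6 kcal/mol at ωB97X-D/6-311+G(d,p) and 43.6 kcal/mol at ωB97M-V/def2-TZVP. I take the shifts one at a time. With B3LYP-D3(BJ)/def2-SVP as the reference, B3LYP-D3(BJ)/6-31G(d)//B3LYP-D3(BJ)/def2-SVP gives a barrier, counted from the reactant at its lowest located minimum, that is 1.5 kcal/mol lower, in electronic energy in the gas phase. Then, with B3LYP-D3(BJ)/def2-SVP as the reference, M06-2X/6-311+G(d,p)//B3LYP-D3(BJ)/def2-SVP gives a barrier, counted from the reactant at its lowest located minimum, that is 5.8 kcal/mol higher, in electronic energy in the gas phase. And with B3LYP-D3(BJ)/def2-SVP as the reference, ωB97X-D/6-311+G(d,p)//B3LYP-D3(BJ)/def2-SVP gives a barrier, counted from the reactant at its lowest located minimum, that is 1.8 kcal/mol higher, in electronic energy in the gas phase.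

Now I follow the step to its end. The step has a reaction energy of -47.9 kcal/mol at B3LYP-D3(BJ)/def2-SVP in the gas phase, in electronic energy, between the minima at the two ends of the path. It shows a reaction energy of -43.2 kcal/mol at ωB97M-V/def2-TZVP//B3LYP-D3(BJ)/def2-SVP in the gas phase, in electronic energy, between the minima at the two ends of the path. It carries a reaction energy of -40.0 kcal/mol at ωB97M-V/def2-TZVP//B3LYP-D3(BJ)/def2-SVP in the gas phase, in electronic energy, between the separate, relaxed molecules of the two sides. The blind forecast of -52.0 kcal/mol for the reaction energy in electronic energy between the separate, relaxed molecules of the two sides at ωB97M-V/def2-TZVP//B3LYP-D3(BJ)/def2-SVP in the gas phase came out 12.0 kcal/mol too low.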